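`O=[C:6]1[O:9][CH2:2][C@@H:7]1Oc1ccccc1`

A phenoxy group sits on C7 and a carbonyl oxygen on C6 in the reaction as drawn, `O=[C:6]1[O:9][CH2:2][C@@H:7]1Oc1ccccc1>>O=[C:6]=[CH:7]Oc1ccccc1.[O:9]=[CH2:2]`. The phenyl ring on that oxygen carries no further substituent. C7 also carries one hydrogen and is the one stereocentre of `O=[C:6]1[O:9][CH2:2][C@@H:7]1Oc1ccccc1`, while C2 is a methylene carbon bearing two hydrogens. The reactant is a lactone: its four-membered ring runs from C6 through O9 and C2 to C7 and back to C6. As drawn, from left to right, this step is a [2+2] cycloreversion of a beta-lactone to a ketene and a carbonyl compound. Two bonds of that ring break, C7-C2 and O9-C6. C7-C6 rises to a double bond, and C2-O9 rises to a double bond. C6 and C7 make up the ketene `O=[C:6]=[CH:7]Oc1ccccc1`, where C6 is doubly bonded to C7 and to its oxygen. C7 in that product holds three neighbours, the phenoxy oxygen, the hydrogen and C6, and is no stereocentre. C2 and O9 make up formaldehyde, `C=O`, the carbonyl compound of the pair. Nothing was optimised in a solvent model: the gas-phase geometries are kept, and the energy in such a model is computed on them as they are; a barrier is counted from the reactant at its lowest located minimum; all barriers rest on electronic energies from B3LYP-D3(BJ)/def2-SVP. From a conductor-like polarizable continuum model of acetonitrile to the SMD (solvation model based on density) continuum model of acetonitrile this step's barrier goes from 54.7 kcal/mol to 55.5 kcal/mol: the change of model shifts the barrier by +0.8 kcal/mol. In the class as counted, 167 steps, the same change of model shifts the barrier by +0.5 kcal/mol in the median, and by +0.3 kcal/mol to +0.8 kcal/mol in eight of ten; this step, itself counted, lies at the upper edge of that span. If a further step of this class is in question, the estimate of the barrier in the SMD model of acetonitrile is the value in the conductor-like model of acetonitrile plus 0.5 kcal/mol; the margin on that is 0.3 kcal/mol, the span's greatest distance from the median; the margin speaks of the shift alone and leaves open whether either model is right; at 0.3 kcal/mol the margin is over half of the median's 0.5 kcal/mol: the rule says which way the barrier shifts rather than how far. Taking this step as the case, 54.7 kcal/mol plus 0.5 kcal/mol is 55.2 kcal/mol; the barrier computed in the SMD model of acetonitrile is 55.5 kcal/mol; the gap, 0.3 kcal/mol, lies inside the margin; the barrier in the conductor-like model of acetonitrile, left as it is, lies 0.8 kcal/mol from the value computed in the SMD model of acetonitrile.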